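`c1cc([C:3]([CH2:4][O:9][CH:5]=[CH2:1])=[CH2:7])ccn1`

C1-C7 forms and O9-C4 breaks: one new carbon-carbon bond is made and one carbon-oxygen bond is lost. The starting material is `[CH2:1]=[CH:5][O:9][CH2:4][C:3](=[CH2:7])c1ccncc1`, an ether with two different groups on its oxygen, O9. On one side of O9 stands C5, which carries one hydrogen and is double-bonded to the terminal methylene carbon C1. On the other side stands C4, a methylene carbon joined to C3. C3 is an alkene carbon, double-bonded to a second terminal methylene carbon, C7, and it also carries the one substituent in the reacting chain: a pyridine ring. That ring has six atoms, one of them nitrogen, and it is attached through the carbon directly across the ring from the nitrogen. C1, C4, C5 and C7 carry hydrogen and no other group.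

Four changes of bond order go with the two main events. At one end of the chain, C5-O9 rises to a double bond and C1-C5 drops to a single bond. At the other end, C4-C3 rises to a double bond and C3-C7 drops to a single bond. At the transition state, the six atoms C1, C5, O9, C4, C3 and C7 form a ring in the shape of a boat.

The product is `[CH2:4]=[C:3]([CH2:7][CH2:1][CH:5]=[O:9])c1ccncc1`, an open-chain aldehyde that also contains an alkene. C5 is the aldehyde carbon, with its hydrogen and with O9 as the carbonyl oxygen. C1 and C7 are now two neighbouring methylene carbons, linking C5 to C3. The pyridine ring stays on C3, and C4 is now the terminal methylene carbon of the alkene.

As drawn, this reaction is a Claisen-type [3,3]-sigmatropic rearrangement of an allyl vinyl or allyl aryl ether, sulfide or amine; a card of that class is counted over 54 such reactions that we have computed ourselves, each with a path that joins its two ends; all of them are computed here along the path that passes through a boat-shaped saddle point, and start from a 5-substituted allyl vinyl ether. A barrier counts from the minimum at the reactant end of the path; all energies are electronic, at ωB97M-V/def2-TZVP//B3LYP-D3(BJ)/def2-SVP in the gas phase. From 33.5 kcal/mol to 37.6 kcal/mol run the middle eight tenths of the card's barriers; the median of all is 35.9 kcal/mol. How far such an estimate carries, the members show: left out in turn and given the median of the others, they are missed by 1.3 kcal/mol on the mean; for 83% of them the estimate lies within two kcal/mol. The card's estimate for this reaction, made without it, comes to 35.9 kcal/mol. The barrier from the calculation itself is 34.6 kcal/mol. That lies inside the span of the card's middle eight tenths. The estimate missed by 1.3 kcal/mol, too high; that is about as large as the card's mean error of 1.3 kcal/mol. At the saddle point, for C1-C7 eight of ten of the card's reactions have 2.31 Å to 2.43 Å, the card estimates 2.38 Å, and the calculation gives 2.36 Å; for O9-C4 eight of ten of the card's reactions have 1.87 Å to 1.97 Å, the card estimates 1.94 Å, and the calculation gives 1.93 Å. The saddle point is central, judged by how far the bond changes have come.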